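Notes to self, reading the groups at the reacting atoms straight off the drawing: `c1coc(-c2cccc[n:7]2)c1.C[C:4](=[O:8])[O:6][OH:3]>>c1coc(-c2cccc[n+:7]2[O-:3])c1.C[C:4]([OH:8])=[O:6]`. As drawn, from left to right, this step is an oxidation of a pyridine at nitrogen to its N-oxide by a peracid. N7 is the ring nitrogen of the pyridine `c1ccc(-c2ccco2)nc1`, and as drawn it carries no hydrogen and no charge. It has two ring neighbours: one is a plain ring carbon bearing a hydrogen, and the other bears a furan ring. That furan is joined through the carbon beside its own ring oxygen. The partner is peracetic acid `C[C:4](=[O:8])[O:6][OH:3]`. Its C4 carries a methyl group, a double bond to O8 and a single bond to O6. O6 is tied to O3 in a peroxide link, and O3 carries H3 as the acid's hydroxyl hydrogen.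

On the product side stands the oxidised pyridine `[O-:3][n+:7]1ccccc1-c1ccco1`, in which N7 bears O3, drawn with a positive formal charge on N7 and a negative one on O3. Next to it stands acetic acid `C[C:4](=[O:6])[OH:8]`, where O8 bears the former H3 and C4 keeps its methyl group. N7-O3 is a new bond, and H3-O8 forms as well. O3-O6 breaks and O3-H3 is lost. O3 passes from O6 to N7, and H3 passes from O3 to O8, which puts the two atoms of the peracid's end on different molecules. Around C4, the drawing swaps its two oxygens: C4-O8 drops to a single bond and O6-C4 rises to a double bond.

One set of geometries, optimised at B3LYP-D3(BJ)/def2-SVP, serves both levels; the energies are electronic, in the gas phase; each reaction energy is taken between the separate, relaxed molecules of the two sides. From B3LYP-D3(BJ)/def2-SVP to B3LYP-D3(BJ)/def2-TZVP this step's reaction energy goes from -26.3 kcal/mol to -24.9 kcal/mol; that is a shift of +1.4 kcal/mol. Among the 58 steps counted for this class, the median shift is +0.9 kcal/mol and eight of ten fall between +0.8 kcal/mol and +1.5 kcal/mol; this step, one of those counted, lies inside that span. On a further step of the class, its reaction energy at B3LYP-D3(BJ)/def2-SVP plus 0.9 kcal/mol stands for the one at B3LYP-D3(BJ)/def2-TZVP, allowing 0.6 kcal/mol, as far as that span reaches from the median; the margin is on the shift between the two levels alone, not on how accurate either level is. Applied to this step, the rule turns -26.3 kcal/mol into -25.4 kcal/mol (plus 0.9 kcal/mol), where B3LYP-D3(BJ)/def2-TZVP gives -24.9 kcal/mol, a gap of 0.5 kcal/mol, inside the margin.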